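Both paths begin from the same two molecules, and both close a ring of five atoms. The molecule `C[C:7]#[N+:9][CH2-:8]` has a formal negative charge on the methylene end C8, a formal positive charge on N9 and a methyl group on C7. The alkene `CCC[C:6](C)=[CH2:5]` has the double bond C5-C6, with C5 an unsubstituted methylene end and C6 carrying a methyl and a propyl group. Each of C7 and C8 takes one alkene carbon, C5-C6 drops to a single bond, and N9 ends up in the ring with a double bond to C7. The two carbon ends can meet the two alkene carbons in two ways, and that is the fork.

On the substituted carbon at unsubstituted carbon path, drawn as `C[C:7]#[N+:9][CH2-:8].CCC[C:6](C)=[CH2:5]>>CCC[C@@:6]1(C)[CH2:8][N:9]=[C:7](C)[CH2:5]1`, C7-C5 and C8-C6 form. The product is `CCC[C@@:6]1(C)[CH2:8][N:9]=[C:7](C)[CH2:5]1`, in which C6 is bonded to C8 and the ring methylene C5 stands next to C7. On the substituted carbon at substituted carbon path, drawn as `C[C:7]#[N+:9][CH2-:8].CCC[C:6](C)=[CH2:5]>>CCC[C@@:6]1(C)[C:7](C)=[N:9][CH2:8][CH2:5]1`, C7-C6 and C8-C5 form. The product is `CCC[C@:6]1(C)[CH2:5][CH2:8][N:9]=[C:7]1C`, in which C6 is bonded to C7 and the ring methylene C5 stands next to C8. In both products C6 is a ring carbon with four carbon neighbours.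

Three questions stand open. How far has each new bond come at the transition state of each path? What barrier does each path have? And how do the two products compare in energy?

By bond order is meant the Wiberg bond order in the IAO basis, at B3LYP-D3(BJ)/def2-SVP. Along the route that joins C7 to C5, C7-C5 has covered 24% of the way to its product bond order at the transition state of the substituted carbon at unsubstituted carbon path, and C8-C6 has covered 23% of the way to its product bond order. Along the other route, C7-C6 has covered 23% of the way to its product bond order at the transition state of the substituted carbon at substituted carbon path, and C8-C5 has covered 24% of the way to its product bond order.

The barriers come next. For these energies, unless something else is named, an energy here is an electronic energy at ωB97M-V/def2-TZVP on geometries from B3LYP-D3(BJ)/def2-SVP in the gas phase and a barrier is counted from the separated molecules. In the calculation, the barrier in electronic energy above the separated molecules at ωB97M-V/def2-TZVP//B3LYP-D3(BJ)/def2-SVP in the gas phase on the substituted carbon at unsubstituted carbon path, 9.7 kcal/mol, and that on the substituted carbon at substituted carbon path, 8.8 kcal/mol, are about the same. Set as one number, the barrier in electronic energy above the separated molecules at ωB97M-V/def2-TZVP//B3LYP-D3(BJ)/def2-SVP in the gas phase of the substituted carbon at substituted carbon path and that of the substituted carbon at unsubstituted carbon path lie 0.9 kcal/mol apart, which counts as about the same. The substituted carbon at substituted carbon path and the substituted carbon at unsubstituted carbon path lie too close to name a winner.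

How do the two transition states stand side by side? The two paths are about the same in the mean share of their change in bond order that the two forming bonds have made and the synchronicity, all at the transition state. Within each path, which of the two forming bonds has come further? At the transition state of the substituted carbon at unsubstituted carbon path, C7-C5 and C8-C6 are about equally far along, and C8-C5 and C7-C6 are about equally far along at the transition state of the substituted carbon at substituted carbon path. Where on the way from the separated molecules to the ring does each saddle point stand? The transition state is early in both paths.

Now the two ring products. For these, the reaction energy in electronic energy between the separate, relaxed molecules of the two sides at ωB97M-V/def2-TZVP//B3LYP-D3(BJ)/def2-SVP in the gas phase on the substituted carbon at unsubstituted carbon path, -77.1 kcal/mol, and that on the substituted carbon at substituted carbon path, -76.8 kcal/mol, are about the same. The comparison ends with the pair of barriers from the method that supplied the geometries: the barrier in electronic energy above the separated molecules at B3LYP-D3(BJ)/def2-SVP in the gas phase on the substituted carbon at unsubstituted carbon path, 6.8 kcal/mol, and that on the substituted carbon at substituted carbon path, 6.0 kcal/mol, are about the same.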